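The drawing of `CC(C)C/[C:9]([CH:5]=[CH2:6])=[CH:8]/[CH:1]=[C:2]=O>>CC(C)C[C:9]1=[CH:5][CH2:6][C:2](=O)[CH:1]=[CH:8]1` puts a ketene carbon, C2, at one end of an open chain and a methylene end, C6, at the other. C2 bears the oxygen through one double bond and is joined through a second double bond to C1, a carbon with one hydrogen. C6 is the terminal carbon of the vinyl group formed by C5 and C6. That vinyl group sits on C9, which also carries the isobutyl group and a double bond to C8, and a single bond links C8 to C1. As drawn, from left to right, this step is a six-electron ring closure of a dienylketene to a cyclohexa-2,4-dienone. The new bond is C2-C6, and it closes a six-membered carbocycle of C2, C1, C8, C9, C5 and C6. C1-C8 rises to a double bond, as does C9-C5, while C2-C1, C8-C9 and C5-C6 each drop to a single bond. C2 is now a ketone carbon lying between C1 and C6, and C6 is a ring methylene group. Gas phase, electronic energies, barriers from the reactant at its lowest located minimum; the geometries come from B3LYP-D3(BJ)/def2-SVP. This step's barrier reads 12.3 kcal/mol at B3LYP/def2-SVP and 11.0 kcal/mol at B3LYP-D3(BJ)/def2-SVP, a move by -1.3 kcal/mol. Eight of ten of the 115 steps of its class computed alike show a move between -3.6 kcal/mol and -1.0 kcal/mol, with a median of -2.0 kcal/mol: this step lies inside that span. In eight of ten or more of these steps the class's median, added to the barrier at B3LYP/def2-SVP, gave the barrier at B3LYP-D3(BJ)/def2-SVP to within 1.6 kcal/mol: on a next step of the class computed alike allow for that much. Left as it stands, this step's 12.3 kcal/mol at B3LYP/def2-SVP lies 1.3 kcal/mol from its barrier at B3LYP-D3(BJ)/def2-SVP; adding the median gives 10.3 kcal/mol and leaves 0.7 kcal/mol: within the allowance. This step is itself among the 115 steps counted.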